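What could the forecaster see? It could see the drawn structures and the list of bonds that change. It could see no number of the calculation. The step, with its reacting atoms labelled: `FC(F)(c1ccc2[C@@](O)(c3cc(Cl)[c:5]([cH:7][c:9]3[O:1][CH2:2][CH:8]=[CH2:4])N)C(=O)Nc2c1)F>>[C:5]1(N)[C@@H:7]([C:9](C(=CC=1Cl)[C@]1(C(Nc2cc(ccc21)C(F)(F)F)=O)O)=[O:1])[CH2:4][CH:8]=[CH2:2]`.

In kind, the step is a Claisen shift of an allyl aryl ether.

Which atoms are involved? In the reactant the allyl unit is O1-C2-C8-C4, with a double bond between C8 and C4, and O1 sits on the ring carbon C9. The ring carbon C7 is bonded to C9 and to C5, bears a hydrogen, and C5 carries the amino group. The bulk of the molecule, a hydroxy-bearing ring system, is attached to the ring carbon next to C9 and stays unchanged.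

What changes in the drawing? C2-O1 breaks and C4-C7 forms. C4-C8 turns into a single bond, C8-C2 becomes double, and O1-C9 turns into a double bond. In the product C7 bears the allyl group through C4, and O1 is a carbonyl oxygen on C9.

How high should the barrier be? From the structures one would expect a high one. The forecaster reasoned that the product would be a non-aromatic dienone and that this loss would be the main cause of a high barrier. It expected the amino group on C5 to conjugate with the new carbonyl group, and that should lower the barrier somewhat. The forecaster thought the chlorine would have little effect.

How long should the two changing bonds be at the transition state? The forecaster pictured a loose transition state, with the breaking C2-O1 well stretched and the forming C4-C7 somewhat longer. It reasoned that the amino group would favour a slightly early position, and that should keep C4-C7 long.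

Now the height of the barrier. Both energies and geometries stem from OrbMol v2 (a neural network potential). Counting starts at the minimum at the start of the path, in gas-phase electronic energy. The reactant faces a 35.6 kcal/mol barrier. The blind guess of 35.0 kcal/mol for the barrier proved 0.6 kcal/mol too low. A single starting conformer underlies the barrier.

What of the step as a whole? The calculation finds a reaction energy of 4.1 kcal/mol from the first minimum to the last.

What do the neighbouring bonds look like at the transition state? GFN2-xTB supplied the Wiberg bond orders. Within the ring the computed structure shows C9-C7 with a bond order of 1.22 at the saddle point and C7-C5 with a bond order of 1.21. At the oxygen it has O1-C9 with a bond order of 1.39. The allyl unit shows C8-C2 with a bond order of 1.45 and C4-C8 with a bond order of 1.48.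

And the two bonds that are drawn as breaking and forming? Their bond orders at the transition state are given by C4-C7 with a bond order of 0.34 and C2-O1 with a bond order of 0.36.

That leaves their lengths, taking the breaking bond now. The reactant has a C2-O1 length of 1.43 Å at the path's start, and the saddle point has C2-O1 at 2.03 Å in the transition state. The forecast of 2.20 Å for C2-O1 proved 0.17 Å too long.

The forming bond remains. The product has a C4-C7 separation of 1.56 Å at the path's product end, and the saddle point has C4-C7 at 2.16 Å in the transition structure. The forecast of 2.35 Å for C4-C7 turned out 0.19 Å too long. The potential aims to copy ωB97M-V in def2-TZVPD. To agree with DFT on steps of this kind, the energy of the saddle point was lowered by three tenths of a kcal/mol.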